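A: How high is the barrier for this nickel step?

B: Begin with the drawing. `[Ni:6]([Cl:4])([CH2:2][CH2:1]c1c(NNC(c2ccc(cc2)N)=O)c(Br)ccc1)<-[P:3](c1ccccc1)(c1ccccc1)c1ccccc1>>[NiH:6]<-1([Cl:4])(<-[P:3](c2ccccc2)(c2ccccc2)c2ccccc2)<-[CH2:2]=[CH:1]1c1cccc(Br)c1NNC(=O)c1ccc(N)cc1`. The source of the geometries and energies is OrbMol v2 (a neural network potential).

A: What sits on the metal?

B: At the start Ni6 holds triphenylphosphine and chloride. Ni6 also holds an alkyl chain through C2, and C2 is bonded to C1, which bears H1 and a benzene ring. On that ring a hydrazide arm stands between C1's ring bond and a bromine, and the arm ends in a carbonyl group and an aminophenyl ring.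

A: Which atoms take part?

B: As the drawing has it, Ni6-H1 forms while C1-H1 breaks; C1 joins Ni6 as part of the bound alkene. As drawn, the step is a beta-hydride elimination at nickel. The end drawing puts Cl4, H1, P3 and the alkene C2-C1 on Ni6, and the aryl group stays on C1.

A: Does H1 already touch the metal at the start?

B: At the start H1 and C1 are held by Ni6 in an agostic contact that is not drawn.

A: Which spin state applies?

B: All three points were computed with paired spins, as a singlet.

A: And which groups sit opposite each other on the metal?

B: On Ni6, C2 lies opposite P3 at the start and the former H1 opposite Cl4 at the end; rearranged forms were not examined.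

A: What is the shape before the step?

B: Before the step C1-H1 reads 1.20 Å. Ni6-C1 is 2.13 Å before the step. Before the step the angle C1-H1-Ni6 measures 95°.

A: And how do the bonds read across the step?

B: At the transition state Ni6-H1 reads 1.43 Å; it is 1.64 Å before the step and 1.45 Å after the step. At the transition state C2-C1 is 1.39 Å; it is 1.48 Å before the step and 1.36 Å after the step. Ni6-C2 is 1.87 Å before the step and 2.02 Å at the saddle point. Ni6-P3 stands at 2.18 Å at the transition state, against 2.28 Å before the step and 2.13 Å after the step. Ni6-Cl4 goes from 2.17 Å before the step to 2.23 Å at the transition state and to 2.25 Å after the step.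

A: Is C1-H1 given at the transition state?

B: The saddle-point length of C1-H1 is left out, as the method fixes it less well.

A: Now the energies. Which level stands behind them?

B: OrbMol v2 imitates ωB97M-V/def2-TZVPD; a small network trained at that level on like steps corrected the electronic energies.

A: And the barrier itself?

B: The zero is the first minimum, in gas-phase electronic energy, if nothing else is said. The step needs a climb of 5.7 kcal/mol in electronic energy to the saddle point, and 5.0 kcal/mol as the free energy of activation at 298 K and one atmosphere (low modes after Grimme) stands beside it. The barrier is that of one initial conformer.

A: Where does the step end?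

B: The end lies 4.2 kcal/mol above the start in electronic energy. In free energy at 298 K the end lies at 3.6 kcal/mol against the start. Thermal terms come from the uncorrected potential. One barrier of the step, forward or back, lies near the error of the method. Electronic energies hold no zero-point energy, while a hydrogen moves in this step.

A: What about the rest of the cycle?

B: Just this one step of the cycle was calculated.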